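Start with the bonds to make and break, label by label, in `C[C:2](C[CH2:7][C:4](N)=O)=[O:8]>>C[C:2]1([O:8][C:4](N)=O)C[CH2:7]1`.

The class of this step gathers steps that start from one molecule, drawn from two public data sets and recomputed at one level, in each of which, as here, a carbon-carbon bond forms, a carbon-oxygen bond forms, a carbon-carbon bond breaks and a carbon-oxygen double bond becomes a single bond. In the steps of one class the same bonds change and the same ones share an atom; the members have at most 10 non-hydrogen atoms.

C2-C7 and C4-O8 form, C7-C4 breaks, and C2-O8 drops to a single bond. The reactant is an open chain of five carbons with a methyl ketone at one end and a primary amide at the other. C2 is the ketone carbon: it bears the methyl group, the double-bonded O8 and a methylene group. That methylene is joined to C7, a second methylene group, and C7 is joined to C4, the amide carbon, which bears an amino group and its own carbonyl oxygen. At the saddle point C2, C7, C4 and O8 form a ring of four atoms. The product is a cyclopropane carrying a carbamate: the new C2-C7 bond closes a ring of three carbons, made up of C2, C7 and the methylene between them, and the new C4-O8 bond puts the amide carbon on O8. C2 now bears the methyl group, O8 and its two ring neighbours. C7 is a ring methylene, and C4 bears O8, the amino group and the carbonyl oxygen.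

In this class one molecule passes through the saddle point; its barriers here are measured from the minimum at the reactant end of the path, at B3LYP-D3(BJ)/def2-SVP, gas phase, on that level's own geometries and harmonic frequencies. A barrier with zero-point energy is the electronic barrier plus the change in the energy that vibrations retain at absolute zero. In electronic energy the barrier is 88.4 kcal/mol, with zero-point energy 86.4 kcal/mol: this step's correction comes to -2.0 kcal/mol. 118 steps counted for the class: a median correction of -2.3 kcal/mol, four in five between -3.8 kcal/mol and -1.5 kcal/mol; this step's correction lies inside that range. With 2.3 kcal/mol taken off, the electronic barrier met the barrier with zero-point energy within 1.5 kcal/mol in at least four of five counted steps; the same serves for a further step of the class. The rule's answer for this step is 86.1 kcal/mol, the calculated barrier 86.4 kcal/mol; they part by 0.3 kcal/mol: inside the margin.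

How often such an estimate holds was counted on some computed cases of the class; for further cases it may hold less often.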